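`C[N:9]=[N+:8]=[N-:5].CCCC[C:6]#[CH:1]`

The question is how high the barrier of this step is, and which of several correct numbers that word stands for.

The ring in which the bonds change has five atoms, N9, N8, N5, C6 and C1, in the reaction `C[N:9]=[N+:8]=[N-:5].CCCC[C:6]#[CH:1]>>CCCC[c:6]1[n:5][n:8][n:9](C)[cH:1]1`. The step drawn here, read from left to right, is a 1,3-dipolar cycloaddition of an azide to an alkyne. N9 bears the methyl group and is bonded to N8, and N8 is bonded to the terminal N5. C1 is the terminal alkyne carbon, and C6 carries the butyl chain. Two new bonds appear: N9-C1 forms and N5-C6 forms, so a ring closes with the methyl group on N9 and the butyl chain on C6.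

How high does the saddle point lie? What becomes of that figure as the kind of energy changes? From which zero is it counted?

What follows is electronic energy at ωB97M-V/def2-TZVP on geometries from B3LYP-D3(BJ)/def2-SVP in the gas phase, with each barrier counted from the separated molecules, wherever nothing else is named. The step has a barrier that comes to 20.4 kcal/mol above the separated molecules, in electronic energy at ωB97M-V/def2-TZVP//B3LYP-D3(BJ)/def2-SVP in the gas phase.

Zero-point energy is the next kind, and with it the step has a barrier that comes to 21.1 kcal/mol above the separated molecules, in electronic energy with zero-point energy at ωB97M-V/def2-TZVP//B3LYP-D3(BJ)/def2-SVP in the gas phase. Going from electronic energy to electronic energy with zero-point energy at B3LYP-D3(BJ)/def2-SVP in the gas phase moves the barrier, counted from the separated molecules, by 0.7 kcal/mol: the two values count as about the same. Enthalpy brings a barrier that comes to 20.7 kcal/mol above the separated molecules, in enthalpy at ωB97M-V/def2-TZVP//B3LYP-D3(BJ)/def2-SVP in the gas phase. Going from electronic energy to enthalpy at B3LYP-D3(BJ)/def2-SVP in the gas phase moves the barrier, counted from the separated molecules, by 0.3 kcal/mol: the two values count as about the same.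

The free energy of activation is the free energy of the transition state minus that of the reactants, at a stated temperature and standard state. The harmonic treatment gives a barrier that comes to 32.5 kcal/mol above the separated molecules, in free energy (harmonic, 1 atm) at ωB97M-V/def2-TZVP//B3LYP-D3(BJ)/def2-SVP in the gas phase. Going from electronic energy to free energy (harmonic, 1 atm) at B3LYP-D3(BJ)/def2-SVP in the gas phase raises the barrier, counted from the separated molecules, by 12.1 kcal/mol. The treatment of the low modes brings a barrier that comes to 33.5 kcal/mol above the separated molecules, in free energy (low modes after Grimme, 1 atm) at ωB97M-V/def2-TZVP//B3LYP-D3(BJ)/def2-SVP in the gas phase. The change of standard state comes next, with a barrier that comes to 30.6 kcal/mol above the separated molecules, in free energy (harmonic, 1 M) at ωB97M-V/def2-TZVP//B3LYP-D3(BJ)/def2-SVP in the gas phase. Going from electronic energy to free energy (harmonic, 1 M) at B3LYP-D3(BJ)/def2-SVP in the gas phase raises the barrier, counted from the separated molecules, by 10.2 kcal/mol. Both changes applied give a barrier that comes to 31.6 kcal/mol above the separated molecules, in free energy (low modes after Grimme, 1 M) at ωB97M-V/def2-TZVP//B3LYP-D3(BJ)/def2-SVP in the gas phase.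

From where is the count made? Every figure so far starts from the separated molecules. The complex of the two partners is the other zero, and in free energy it carries a barrier that comes to 26.3 kcal/mol above the complex of the two partners, in free energy (harmonic, 1 M) at ωB97M-V/def2-TZVP//B3LYP-D3(BJ)/def2-SVP in the gas phase. In electronic energy the same zero carries a barrier that comes to 23.9 kcal/mol above the complex of the two partners, in electronic energy at ωB97M-V/def2-TZVP//B3LYP-D3(BJ)/def2-SVP in the gas phase. Counted from the complex of the two partners the barrier in electronic energy at B3LYP-D3(BJ)/def2-SVP in the gas phase is 4.9 kcal/mol higher than counted from the separated molecules. Keep basis-set superposition in mind: with a double-zeta basis, partners that sit close use each other's basis functions, so the complex and the saddle point both come out a few kcal/mol too low relative to the separated molecules.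

The step ends at the product `CCCCc1cn(C)nn1`. The calculation finds a -69.8 kcal/mol reaction energy between the minima at the two ends of the path, in electronic energy at B3LYP-D3(BJ)/def2-SVP in the gas phase. The step has a -71.0 kcal/mol reaction energy between the minima at the two ends of the path, in electronic energy at ωB97M-V/def2-TZVP//B3LYP-D3(BJ)/def2-SVP in the gas phase.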